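`CC[C@:4]1(c2ccccn2)[CH2:3][C:7](=O)[O:8]1`

C4 carries an ethyl group and a pyridyl ring, and it is also bonded to the ring oxygen O8 and to the methylene carbon C3. The pyridyl ring is joined to C4 through the carbon next to its nitrogen. C3 bears two hydrogens and links C4 to C7. C7 is the carbonyl carbon, bonded to O8 and to an oxygen outside the ring. The lactone ring as drawn has four members.

The reaction as drawn is `CC[C@:4]1(c2ccccn2)[CH2:3][C:7](=O)[O:8]1>>CC[C:4](c1ccccn1)=[CH2:3].O=[C:7]=[O:8]`.

As drawn, from left to right, this step is a loss of carbon dioxide from a beta-lactone ([2+2] cycloreversion to an alkene).

Which bonds must change? Two bonds of the ring break, C3-C7 and C4-O8. C3-C4 rises to a double bond in the alkene, and O8-C7 rises to a double bond in carbon dioxide. The alkene keeps the ethyl group and the pyridyl ring on C4, and C3 becomes its terminal methylene end. C7, O8 and the carbonyl oxygen make up the carbon dioxide.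

Which of the two breaking bonds should give way sooner? From the structures the forecaster reasoned that stretching C4-O8 would push electron density onto the ring oxygen and leave positive charge building on C4. That charge should be stabilized by the ethyl group and the conjugating pyridyl ring. Breaking C3-C7 in the lead would instead place negative charge on the unsubstituted methylene C3, and that charge would find no stabilization. C3-C7 should therefore lag behind C4-O8.

What shape should the path have, and where should its saddle point sit? The forecaster expected no intermediate, only one saddle point and one continuous descent. C4-O8 should stretch most while C3-C7 would still partly hold, and the forecaster judged that this should place the transition state roughly midway between reactant and product.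

How high should the barrier be? The forecaster reasoned that the ethyl group and the pyridyl ring on the cationic end should bring the cost down from that of a bare four-membered lactone. It argued that the pyridyl ring would conjugate somewhat less than a plain phenyl ring, and that this should limit the help.

Now to the path itself. What follows is electronic energy at B3LYP-D3(BJ)/def2-SVP in the gas phase wherever nothing else is named, with each barrier counted from the minimum at the reactant end of the path. By bond order is meant the Wiberg bond order in the IAO basis. The two ring bonds that break are the ones to watch, C3-C7 and C4-O8. 25% into the stretch of the path in which the bonds change, the electronic energy at B3LYP-D3(BJ)/def2-SVP in the gas phase stands at 21.9 kcal/mol above the minimum at the reactant end of the path; C3-C7 is 1.53 Å long (bond order 0.91), C4-O8 is 1.94 Å long (0.58).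

How high does the path go? The climb to the saddle point comes out as a barrier in electronic energy above the minimum at the reactant end of the path at B3LYP-D3(BJ)/def2-SVP in the gas phase that comes to 32.8 kcal/mol. Beside it stands a barrier in electronic energy above the minimum at the reactant end of the path at ωB97M-V/def2-TZVP//B3LYP-D3(BJ)/def2-SVP in the gas phase that comes to 40.1 kcal/mol. The blind forecast of 32.0 kcal/mol for the barrier in electronic energy above the minimum at the reactant end of the path at B3LYP-D3(BJ)/def2-SVP in the gas phase lies 0.8 kcal/mol under the calculated value and counts as a hit.

Where on the path does that saddle point lie, and what do the ring bonds look like there? The transition state comes at 56% of the stretch of the path in which the bonds change. At the saddle point itself, 56% into the stretch of the path in which the bonds change, the electronic energy at B3LYP-D3(BJ)/def2-SVP in the gas phase stands at 32.8 kcal/mol above the minimum at the reactant end of the path; C3-C7 is 1.70 Å long (bond order 0.66), C4-O8 is 2.28 Å long (0.14). On position, the blind forecast that the transition state would be central holds: judged by how far the bond changes have come, the transition state is central.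

Do the two ring bonds go together or one after the other? Take the carbon-oxygen bond and then the carbon-carbon bond: C4-O8 is half changed at 37% of the stretch of the path in which the bonds change, and C3-C7 is half changed at 65% of that stretch. The blind forecast that C4-O8 would change before C3-C7 along the path holds: along the path C3-C7 lags behind C4-O8. The shape of the path comes next. The forecast that the path would run in one stage holds: along the path the bonds change in one stage.

What remains of the ring bonds on the far side of the saddle point? 96% into the stretch of the path in which the bonds change, the electronic energy at B3LYP-D3(BJ)/def2-SVP in the gas phase stands at 9.2 kcal/mol above the minimum at the reactant end of the path; C3-C7 is 2.22 Å long (bond order 0.11), C4-O8 is 2.50 Å long (0.02). The point at 96% of that stretch is not the path's end: its energy stands 21.0 kcal/mol above the minimum at the product end of the path. The step has a reaction energy in electronic energy between the minima at the two ends of the path at B3LYP-D3(BJ)/def2-SVP in the gas phase that comes to -11.8 kcal/mol.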